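What does it take to run `CC[C@@:9]1(c2c(F)c(F)c(F)c(F)c2F)[CH2:1][C:7](=O)[O:5]1>>CC[C:9](c1c(F)c(F)c(F)c(F)c1F)=[O:5].O=[C:7]=[CH2:1]`, and how high is the barrier for it?

Start with the bonds that have to be made and broken. C1-C9 breaks, and O5-C7 breaks. No bond forms between atoms that were apart: C1-C7 rises to a double bond, and C9-O5 rises to a double bond. These four are the only bonds on our list.

Now look at the reactant, `CC[C@@:9]1(c2c(F)c(F)c(F)c(F)c2F)[CH2:1][C:7](=O)[O:5]1`, and walk round it. It is a lactone with a four-membered ring made of C9, C1, C7 and O5. C9 carries an ethyl group and a pentafluorophenyl group, and it is bonded to C1 and O5 in the ring. C1 is a methylene carbon that links C9 to C7. C7 is the carbonyl carbon of the lactone, and its carbonyl oxygen stands outside the ring. O5 is the ring oxygen, bonded to C7 and C9.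

The two bonds that break lie opposite each other in this ring, so the ring comes apart into two fragments of two ring atoms each. One fragment holds C9 and O5, now joined by a double bond, which gives the ketone `CC[C:9](c1c(F)c(F)c(F)c(F)c1F)=[O:5]`, with the ethyl group and the pentafluorophenyl group still on C9. The other fragment holds C1 and C7, which gives the ketene `O=[C:7]=[CH2:1]`: C7 now has a double bond to C1 and a double bond to its carbonyl oxygen, and C1 keeps its two hydrogens. One molecule goes in and two come out, and every atom of the reactant is found in them. The pentafluorophenyl ring is a bystander as drawn: none of its bonds stands among those that change.

What the drawing leaves open is how high the barrier is on the path from the lactone to the ketone and the ketene. Each number in a solvent rests on single points at the gas-phase geometries, in electronic energy at B3LYP-D3(BJ)/def2-SVP, and is set against the gas phase; the barrier is counted from the minimum at the reactant end of the path; up to 0.5 kcal/mol counts as about the same. For this fragmentation of the lactone the calculation finds a barrier of 50.5 kcal/mol in the gas phase. In acetonitrile the conductor-like model raises the barrier by 0.9 kcal/mol and SMD raises it by 1.3 kcal/mol. In toluene the conductor-like model raises the barrier by 0.5 kcal/mol and SMD raises it by 0.9 kcal/mol: the first counts as about the same as in the gas phase. Between the two solvents in the conductor-like model the barrier differs by 0.4 kcal/mol, which counts as about the same. Charges are IAO charges. The labelled atoms are C1, C7, C9 and O5, the atoms of the lactone ring as drawn, and at them C1-C9 breaks, O5-C7 breaks, C1-C7 rises to a double bond and C9-O5 rises to a double bond. Signs aside, the labelled atoms bear 0.19 e more charge at the transition state than at the reactant end of the path. Of every 100 steps computed alike whose labelled atoms bear over 0.10 e more charge, signs aside, at the transition state, acetonitrile in the conductor-like model lowers the barrier in 64, leaves it about the same in 20 and raises it in 16: this step is one of the 16 with the higher barrier; in SMD acetonitrile raises this step's barrier.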